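`[CH3:6][OH:8].c1ccc(/[N:4]=[CH:5]/c2cccnc2)cc1`

Start with the imine: N4 carries a phenyl ring, and C5, the other end of the double bond, carries a pyridine ring and one hydrogen. The alcohol is methanol: C6 bears three hydrogens, one of them H6, and O8 bears H8. Written out, the step is `[CH3:6][OH:8].c1ccc(/[N:4]=[CH:5]/c2cccnc2)cc1>>[CH2:6]=[O:8].c1ccc([NH:4][CH2:5]c2cccnc2)cc1`.

As drawn, from left to right, this step is an uncatalysed transfer of two hydrogens from an alcohol to an imine.

H6 has to leave C6 and reach C5, and H8 has to leave O8 and reach N4. H6-C6 and O8-H8 break; H6-C5 and H8-N4 form. C6-O8 rises to a double bond and C5-N4 drops to a single bond, leaving formaldehyde and a secondary amine that still carries both rings.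

As a bench chemist, I want three things from this. How high is the barrier? How far does that number differ from one level of theory to another? And what is the energy balance between the two sides at each level? The saddle point and the minima on both sides were optimised at B3LYP-D3(BJ)/def2-SVP in gas phase, and every other level here is a single point on those structures.

For what comes next, barriers are counted from the separated molecules; unless something else is named they are given in electronic energy, in the gas phase, at B3LYP-D3(BJ)/def2-SVP. For the step as drawn, the calculation gives a barrier in electronic energy above the separated molecules at B3LYP-D3(BJ)/def2-SVP in the gas phase that comes to 20.1 kcal/mol. The next single point leaves off the dispersion term and yields a barrier in electronic energy above the separated molecules at B3LYP/def2-SVP//B3LYP-D3(BJ)/def2-SVP in the gas phase that comes to 27.0 kcal/mol. A switch of functional brings a barrier in electronic energy above the separated molecules at ωB97X-D/def2-SVP//B3LYP-D3(BJ)/def2-SVP in the gas phase that comes to 24.3 kcal/mol. A switch of basis set gives a barrier in electronic energy above the separated molecules at B3LYP-D3(BJ)/6-31G(d)//B3LYP-D3(BJ)/def2-SVP in the gas phase that comes to 22.6 kcal/mol.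

Now the balance between the two sides, with the levels in the same order. The geometry's own level has a reaction energy in electronic energy between the separate, relaxed molecules of the two sides at B3LYP-D3(BJ)/def2-SVP in the gas phase that comes to -0.5 kcal/mol. With the dispersion term left off, the step has a reaction energy in electronic energy between the separate, relaxed molecules of the two sides at B3LYP/def2-SVP//B3LYP-D3(BJ)/def2-SVP in the gas phase that comes to 1.9 kcal/mol. The switch of functional brings a reaction energy in electronic energy between the separate, relaxed molecules of the two sides at ωB97X-D/def2-SVP//B3LYP-D3(BJ)/def2-SVP in the gas phase that comes to -3.1 kcal/mol. The switch of basis set gives a reaction energy in electronic energy between the separate, relaxed molecules of the two sides at B3LYP-D3(BJ)/6-31G(d)//B3LYP-D3(BJ)/def2-SVP in the gas phase that comes to 1.1 kcal/mol.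

Back to the barrier, with each single point set against the level of the geometry. At B3LYP-D3(BJ)/def2-SVP, in electronic energy, the D3(BJ) dispersion term lowers the barrier, counted from the separated molecules, by 6.9 kcal/mol. For the switch of functional, in electronic energy in the gas phase, the change from B3LYP-D3(BJ)/def2-SVP to ωB97X-D/def2-SVP//B3LYP-D3(BJ)/def2-SVP raises the barrier, counted from the separated molecules, by 4.2 kcal/mol. For the switch of basis set, in electronic energy in the gas phase, the change from B3LYP-D3(BJ)/def2-SVP to B3LYP-D3(BJ)/6-31G(d)//B3LYP-D3(BJ)/def2-SVP raises the barrier, counted from the separated molecules, by 2.5 kcal/mol.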